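The first thought on seeing `COC(=O)[c:10]1[n:1][n:5][cH:4][n:3][n:9]1.Cl[C:6]#[CH:11]>>COC(=O)[C@:10]12[N:1]=[N:5][C@H:4]([N:3]=[N:9]1)[C:6](Cl)=[CH:11]2` is of a six-membered ring of four nitrogens and two carbons meeting a two-carbon alkyne. The step drawn here, read from left to right, is a Diels-Alder reaction of an azine with an alkyne. Partner A is `COC(=O)[c:10]1[n:1][n:5][cH:4][n:3][n:9]1`, which bears N1, N3, C4, N5, N9 and C10, and partner B is `[CH:11]#[C:6]Cl`, which bears C6 and C11. The ester group stands on C10, a hydrogen on C4 and the chlorine on C6. Two bonds form, C10-C11 and C4-C6, and each joins a ring carbon of partner A to an alkyne carbon of partner B. In the drawn product C10 and C4 are linked by three two-atom bridges: N1 and N5, N9 and N3, and C11 and C6.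

From these structures one would expect the ring to act as the electron-poor diene. The forecaster reasoned that the ester group would pull electron density out of the ring and would lower its empty orbitals. It reasoned that the chlorine would be a weak pi donor into the alkyne and that the larger filled-orbital coefficient would fall on C11. The forecaster mistakenly concluded that C10 would be the most electrophilic ring carbon; a pi acceptor on C10 makes the far carbon, C4, the more electrophilic one. On the forecaster's premise, the best orbital match should pair C10 with C11, and that distance should be the shorter one. C4-C6 was thought to be electronically less favoured, so the forecaster expected it to be the longer distance. Both distances should still be long at the transition state, since the forecaster judged alkynes to be stiff. The forecaster concluded that the transition state would be early. For the barrier, it reasoned that the loss of translational and rotational freedom would add to the electronic barrier on the way to the free-energy figure.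

The structure located in the calculation carries a single imaginary frequency of 467i cm-1. Along the path the bonds change in one stage, and along the path C10-C11 and C4-C6 change together. C10-C11 makes up 43% of the stretching of the two forming bonds in the imaginary mode, and C4-C6 makes up 57% of the stretching of the two forming bonds in the imaginary mode.

The geometry comes next. On the side of the ester group, the optimised structure has C10-C11 measuring 2.16 Å at the transition state. The forecast of 2.20 Å for C10-C11 was 0.04 Å too long, which counts as a hit. The chlorine side of the alkyne has C4-C6 measuring 2.24 Å. The forecast of 2.48 Å for C4-C6 was 0.24 Å too long. For scale, the calculation has C10-C11 measuring 1.48 Å at the product end of the path and C4-C6 measuring 1.49 Å.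

How far have the bonds come? Bond orders are Wiberg bond orders in the IAO basis and charges are IAO charges, at B3LYP-D3(BJ)/def2-SVP. The bond order of C10-C11 at the transition state, 0.32, and that of C4-C6, 0.28, are about the same. C10-C11 stands at 31% of its change in bond order at the transition state, and C4-C6 stands at 27% of its change in bond order. The two forming bonds have made 29% of their change in bond order on average. The blind forecast that the transition state would be early holds: this is an early transition state.

The ring and the alkyne change as well. In the drawn product C10-N9, C10-N1, N3-C4 and N5-C4 each drops to a single bond, and N9-N3 and N1-N5 each rises to a double bond. C11-C6 is drawn triple in partner B and double in the product. For the bonds at C10, the calculation has a C10-N9 bond order of 1.24 at the transition state and a C10-N1 bond order of 1.24. Those at C4 show an N3-C4 bond order of 1.28 and an N5-C4 bond order of 1.28. The two nitrogen-nitrogen bonds carry an N9-N3 bond order of 1.58 and an N1-N5 bond order of 1.58. The alkyne bond stands at a C11-C6 bond order of 2.44.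

Energies are the last question. The level is ωB97M-V/def2-TZVP//B3LYP-D3(BJ)/def2-SVP in the gas phase, the energies are given in free energy (low modes after Grimme, 1 atm) and a barrier is counted from the separated molecules, unless something else is named. Both partners must change shape to reach the transition state, and the cost can be split between them. The electronic distortion energy of partner A at B3LYP-D3(BJ)/def2-SVP in the gas phase, 20.2 kcal/mol, is larger than that of partner B, 10.4 kcal/mol. The 20.2 kcal/mol of electronic energy to distort partner A, the 10.4 kcal/mol of electronic energy to distort partner B and the electronic interaction energy of -18.2 kcal/mol between them add up to the barrier of 12.4 kcal/mol in electronic energy above the separated molecules at B3LYP-D3(BJ)/def2-SVP in the gas phase. For the step as a whole, the calculation arrives at a reaction energy of -33.6 kcal/mol between the separate, relaxed molecules of the two sides, in free energy (low modes after Grimme, 1 atm) at ωB97M-V/def2-TZVP//B3LYP-D3(BJ)/def2-SVP in the gas phase. The climb itself comes out as a barrier of 29.4 kcal/mol above the separated molecules, in free energy (low modes after Grimme, 1 atm) at ωB97M-V/def2-TZVP//B3LYP-D3(BJ)/def2-SVP in the gas phase. The blind forecast of 28.5 kcal/mol for the barrier in free energy (low modes after Grimme, 1 atm) above the separated molecules at ωB97M-V/def2-TZVP//B3LYP-D3(BJ)/def2-SVP in the gas phase was 0.9 kcal/mol too low, which counts as a hit.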